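`COC(=O)[C:4]1=[C:7](c2ccccc2F)[N:3](C)[C:10](=[O:6])[C:5]1=[O:2]>>COC(=O)[C:4](/[C:7](c1ccccc1F)=[N:3]/C)=[C:5]=[O:2].[C-:10]#[O+:6]`

`CCO[C:7]1=[C:4](C(=O)OC)[C:5](=[O:2])[C:10](=[O:6])[N:3]1C>>CCO/[C:7]([C:4](C(=O)OC)=[C:5]=[O:2])=[N:3]\C.[C-:10]#[O+:6]`

The pair shown is made of two reactions of a single class: from left to right as drawn, a loss of carbon monoxide from a pyrrole-2,3-dione to an imidoylketene each time.

The 2-fluorophenyl member and the ethoxy member differ in one group, the one on C7: a 2-fluorophenyl group bound through a ring carbon in the 2-fluorophenyl member, an ethoxy group bound through its oxygen in the ethoxy member. The left-hand side of each reaction is one molecule, a five-membered ring with two neighbouring carbonyl groups, a methyl group on its nitrogen and a methyl ester group on one ring carbon. Within that ring, C4 and C7 share a double bond, N3 links C7 to C10, and C10 and C5 carry the carbonyl oxygens O6 and O2. The right-hand side is two molecules: an open-chain imidoylketene and carbon monoxide. The bonds that are gone, in both members, are N3-C10 and C10-C5, and C10 remains bound to O6 alone. N3-C7 rises to a double bond and C5-C4 rises to a double bond; C4-C7 drops to a single bond; C10-O6 rises to a triple bond. The changed group sits on C7 on both sides, and C7 is itself an atom whose bonds change: on the left-hand side its double bond is to C4, on the right-hand side to N3. C7 also stands next to N3, one end of the broken N3-C10.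

Either member's reaction energy is a difference between the separate, relaxed molecules of the two sides: right-hand side less left-hand side; the four reaction energies are electronic energies, computed for the gas phase; reaction energies are ranked with their signs, the more negative being the lower, and not ranked at 1.0 kcal/mol or less apart; the same structures, those optimised at B3LYP-D3(BJ)/def2-SVP, are used at both levels.

Taken at B3LYP-D3(BJ)/def2-SVP, the reaction energy is 39.1 kcal/mol in the 2-fluorophenyl member's case and 41.6 kcal/mol in the ethoxy member's; the difference comes to 2.5 kcal/mol, and the lower value belongs to the 2-fluorophenyl member.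

The 2-fluorophenyl member's reaction energy at ωB97M-V/def2-TZVP amounts to 28.4 kcal/mol, the ethoxy member's to 30.8 kcal/mol: a difference of 2.4 kcal/mol, and the 2-fluorophenyl member lies lower.

Run the ethoxy member's reaction forwards and the 2-fluorophenyl member's backwards, on paper: the energy of that exchange is the ethoxy member's reaction energy less the 2-fluorophenyl member's.

On going from B3LYP-D3(BJ)/def2-SVP to ωB97M-V/def2-TZVP the reaction energy of the 2-fluorophenyl member shifts by -10.7 kcal/mol, the one of the ethoxy member by -10.8 kcal/mol; that takes the difference from +2.5 kcal/mol to +2.4 kcal/mol: a change of 0.1 kcal/mol.

From 139 reactions of this class 202 pairs were formed and counted: by size, reaction energies shift by 10.6 kcal/mol in the median and differences change by 0.4 kcal/mol; eight in ten differences change by no more than 0.9 kcal/mol; ranking is possible at B3LYP-D3(BJ)/def2-SVP for 150 pairs: at ωB97M-V/def2-TZVP the ranking comes out the same in 135, opposite in none, too close to call in 15; that count includes this pair.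

On a further pair from this class, carry the difference at B3LYP-D3(BJ)/def2-SVP over unchanged; eight times out of ten the difference at ωB97M-V/def2-TZVP lies within 0.9 kcal/mol of that; of the 150 ranked pairs the ranking survives in 135; single reaction energies are shifted at least twice as much, 10.6 kcal/mol against 0.4 kcal/mol in the median; the accuracy of either level is not what these counts test.

In this pair the difference changes by 0.1 kcal/mol, within the rule's 0.9 kcal/mol; the 2-fluorophenyl member stays the lower member, at B3LYP-D3(BJ)/def2-SVP and at ωB97M-V/def2-TZVP.

How often such an estimate holds was counted on some computed cases of the class; for further cases it may hold less often.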